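`COc1ccc(-c2cc[n:5]cc2)cc1.[CH2:9]1[O:2][O:7]1`

N5 bears no substituent, and the ring position opposite it carries an aryl ring with a methoxy group at its own far end. The other molecule is a three-membered ring of one methylene carbon and two oxygen atoms. O2 is bonded to both O7 and C9, and O7 is bonded to C9 as well. The step as drawn is `COc1ccc(-c2cc[n:5]cc2)cc1.[CH2:9]1[O:2][O:7]1>>COc1ccc(-c2cc[n+:5]([O-:2])cc2)cc1.[CH2:9]=[O:7]`. The step drawn here, read from left to right, is an oxidation of a pyridine at nitrogen to its N-oxide by a dioxirane. N5-O2 forms, while O2-O7 and O2-C9 break, and O7-C9 rises to a double bond. O2 thus moves from the ring onto N5.

From the structures one would expect N5 to act as the nucleophile and attack O2, with O7 as the leaving end. The forecaster reasoned that the methoxy group would make N5 somewhat more nucleophilic than the nitrogen of bare pyridine. It judged that N5 would still be a weaker nucleophile than an aliphatic amine, and that the barrier would therefore be no tiny one. The forecaster expected an early transition state because the transfer should run strongly downhill. It reasoned that O2-O7, the softest coordinate, would change before N5-O2. The forecaster argued that O2-C9 would break only once O2 was attached to nitrogen. That would give a path in two stages through a single transition state: attack with cleavage of the oxygen-oxygen bond would come first, and release of the carbonyl would come second.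

Now the path itself, starting from the reactant end. What follows is electronic energy at B3LYP-D3(BJ)/def2-SVP in the gas phase, with each barrier counted from the complex of the two partners, wherever nothing else is named. By bond order is meant the Wiberg bond order in the IAO basis.

Where does the transition state lie? The transition state is reached at 45% of the stretch of the path in which the bonds change. The three bonds to look at there are N5-O2, O2-O7 and O2-C9. 45% into the stretch of the path in which the bonds change, the electronic energy at B3LYP-D3(BJ)/def2-SVP in the gas phase stands at 15.4 kcal/mol above the complex of the two partners; N5-O2 is 1.78 Å long (bond order 0.50), O2-O7 is 1.94 Å long (0.45), O2-C9 is 1.45 Å long (0.84). For the climb, the calculation gives a barrier that comes to 24.4 kcal/mol in electronic energy above the complex of the two partners at ωB97M-V/def2-TZVP//B3LYP-D3(BJ)/def2-SVP in the gas phase. Beside it stands a barrier that comes to 15.4 kcal/mol in electronic energy above the complex of the two partners at B3LYP-D3(BJ)/def2-SVP in the gas phase. The blind forecast of 14.0 kcal/mol for the barrier in electronic energy above the complex of the two partners at B3LYP-D3(BJ)/def2-SVP in the gas phase turned out 1.4 kcal/mol too low, which counts as a hit. Next, the position of the saddle point. The blind forecast that the transition state would be early holds: early or late is judged here by the bond orders: on average the three forming and breaking bonds have come 36% of their way at the transition state (early under 40%, late over 60%), which makes it early; the place on the way, in per cent of the stretch, is a second measure.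

Do the bonds change together or one after the other? Along the path O2-C9 lags behind O2-O7. O2-O7 reaches half of its change at 41% of the stretch of the path in which the bonds change, and O2-C9 reaches half of its change at 69% of that stretch. Turning to the sequence of the two bonds at O2 and N5, the blind forecast that O2-O7 would change before N5-O2 along the path has the numbers leaning its way: the bond orders put O2-O7 ahead, though not by enough on every measure for a firm call. The forecast that the path would run in two stages does not hold: along the path the bonds change in one stage.

The bond to watch next is O2-C9, with N5-O2 beside it. 77% into the stretch of the path in which the bonds change, the electronic energy at B3LYP-D3(BJ)/def2-SVP in the gas phase stands at 7.4 kcal/mol below the complex of the two partners; N5-O2 is 1.40 Å long (bond order 1.06), O2-O7 is 2.26 Å long (0.11), O2-C9 is 1.72 Å long (0.41). From the point at 77% of that stretch the energy has 29.6 kcal/mol yet to fall to the minimum at the product end of the path. The whole step has a reaction energy that comes to -37.0 kcal/mol in electronic energy between the minima at the two ends of the path at B3LYP-D3(BJ)/def2-SVP in the gas phase. On the same geometries the more reliable ωB97M-V/def2-TZVP gives this step a reaction energy of -30.0 kcal/mol.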